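Look at the drawing before you think about any energy: `O=c1o[cH:9][cH:2][cH:6][cH:4]1.COC(=O)O[CH:8]=[CH2:5]>>COC(=O)O[C@H:8]1[C@@H:4]2C(=O)O[C@@H:9]([CH:2]=[CH:6]2)[CH2:5]1`. What sits on the reacting atoms? In the ring on the left, C9 carries the ring oxygen, and C4 stands next to the ring's carbonyl carbon. In the other partner, C8 carries the oxygen of the carbonate group, and C5 is a bare methylene end. Which bonds must change? C4-C8 forms, C9-C5 forms, C8-C5, C9-C2 and C4-C6 drop to single bonds, and C6-C2 rises to a double bond.

The step drawn here, read from left to right, is a Diels-Alder reaction of a 2-pyrone with an alkene.

Now, what would you expect from these structures alone? The forecaster reasoned that conjugation to the carbonyl would leave the ring electron-poor, most of all at C9. It reasoned that the oxygen on C8 would push electron density toward C5. C5 should then reach for C9, and the forecaster concluded that C9-C5 would change before C4-C8. The forecaster argued that the carbonate oxygen would be only a mild donor and the ring only moderately activated, so it expected one stage along the path. The forecaster reasoned that the ring would have to surrender part of its delocalization and that the alkene partner would be only mildly activated; it expected the barrier to carry both costs. The forecaster assumed a moderate release of energy, and it expected the transition state near the middle of the path.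

So let us walk the path. Here the level is B3LYP-D3(BJ)/def2-SVP in the gas phase, energies are told in electronic energy and a barrier is measured from the complex of the two partners, save where something else is named. By bond order is meant the Wiberg bond order in the IAO basis, by charge the IAO charge. Keep your eye on C4-C8 and C9-C5: the point at 5% of the stretch of the path in which the bonds change has an electronic energy at B3LYP-D3(BJ)/def2-SVP in the gas phase of 10.4 kcal/mol above the complex of the two partners, with 2.70 Å for C4-C8 (bond order 0.05), 2.52 Å for C9-C5 (0.08).

Where does the transition state lie? The transition state lies at 45% of the stretch of the path in which the bonds change. The blind forecast that the transition state would be central holds: the two forming bonds have made 40% of their change in bond order at the transition state, on average: by that measure (under 40% early, over 60% late) it is central; where it lies on the way, in per cent of the stretch, is another measure.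

How high is that saddle? The climb comes out as a 25.4 kcal/mol barrier at ωB97M-V/def2-TZVP//B3LYP-D3(BJ)/def2-SVP in the gas phase, in electronic energy, above the complex of the two partners. Beside it stands a 23.0 kcal/mol barrier at B3LYP-D3(BJ)/def2-SVP in the gas phase, in electronic energy, above the complex of the two partners. The blind forecast of 23.0 kcal/mol for the barrier in electronic energy above the complex of the two partners at B3LYP-D3(BJ)/def2-SVP in the gas phase turned out exactly right, which counts as a hit.

Now C9-C5 and C4-C8: in what sequence do they change? C9-C5 is half changed at 46% of the stretch of the path in which the bonds change, and C4-C8 is half changed at 57% of that stretch. The blind forecast that C9-C5 would change before C4-C8 along the path has the numbers leaning in its favor: they put C9-C5 ahead, though not by enough on every measure for a firm call. The forecast that the path would run in one stage holds: along the path the bonds change in one stage.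

Return to C4-C8 and C9-C5 on the other side of the saddle: the point at 75% of the stretch of the path in which the bonds change has an electronic energy at B3LYP-D3(BJ)/def2-SVP in the gas phase of 7.5 kcal/mol above the complex of the two partners, with 2.07 Å for C4-C8 (bond order 0.67), 1.70 Å for C9-C5 (0.87).

From the point at 75% of that stretch the energy has 26.8 kcal/mol yet to fall to the minimum at the product end of the path. The calculation gives a -19.3 kcal/mol reaction energy at B3LYP-D3(BJ)/def2-SVP in the gas phase, in electronic energy, between the minima at the two ends of the path.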